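As drawn, the first structure `CC(=C=O)C1(N)CC1` is a ketene with a small ring attached to it. With labels it is `C[C:1](=[C:2]=O)[C:6]1([NH2:5])[CH2:3][CH2:4]1`. C1 is the substituted ketene carbon: it carries a methyl group, a double bond to C2 and a single bond to C6. C2 is the ketene carbonyl carbon, double-bonded to oxygen on its other side and bonded to nothing else. The molecule holds one ring, a three-membered one made of carbon alone. C6 is the ring carbon that is tied to C1, and it also bears the amino group, whose nitrogen is N5. The two other ring members are the methylene groups C3 and C4, each bonded to C6 and to one another. The drawing shows no formal charges.

Which of several like atoms carries a label into the next step is our convention, no finding; otherwise an atom keeps its label throughout. From the first structure to the last, by the labels: C3-C2 and C4-C1 are there at the end and were not at the start; C3-C6 and C4-C6 were there at the start and are not at the end. What does each of the two steps change, what molecule does it give, and how high is its barrier?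

In step 1 C3-C2 forms and C3-C6 breaks. Set the two sides of this step next to each other: in the reactant C3 is bonded to C6 and C4, in the product it is bonded to C2 and C4. The product is `CC1=C(N)CCC1=O`, with labels `C[C:1]1=[C:6]([NH2:5])[CH2:4][CH2:3][C:2]1=O`. The three-membered ring is gone, and a five-membered ring stands in its place. Its members are C1, C6, C4, C3 and C2. C2 is now a ring ketone carbon, with C3 on one side and C1 on the other. C2-C1 drops to a single bond, and C6-C1 rises to a double bond. The drawing is that of a cyclopentenone, with the methyl group on C1 next to the carbonyl group and the amino group on C6. How high is the saddle point between these two pictures, and what does it look like?

A barrier counts from the molecule before its step, optimised on its own; all energies are electronic energies, without zero-point or thermal corrections, at B3LYP-D3/TZVP in the gas phase. The energies are the RGD1 data set's own, at B3LYP-D3/TZVP; the set tied each saddle point to its reaction by a trained classifier and reports no path followed from any of them at a DFT level; bond orders and charges are ours, at B3LYP-D3(BJ)/def2-SVP on its geometries. The data set lists step 1 in the opposite direction: there the side told here as the reactant is listed as the product, and the barrier told here is counted from the data set's own energies of the saddle point and of that side. Between these two sides the calculation finds a barrier of 26.4 kcal/mol for step 1. Going with it is a reaction energy of -49.1 kcal/mol for step 1. At that saddle point the reacting atoms form a ring of four atoms: C3, C6, C1 and C2. How far apart are the atoms of the breaking and of the forming bond there? The optimised structure has lengths of 1.95 Å for C3-C6 and 2.27 Å for C3-C2 at the saddle point of step 1. On what a bond order means in this text: bond orders are Wiberg bond orders in the IAO basis and charges are IAO charges, at B3LYP-D3(BJ)/def2-SVP on the data set's geometries. They show a C3-C6 bond order of 0.45 at the saddle point of step 1 and a C3-C2 bond order of 0.29. Beside them come a C2-C1 bond order of 1.54 and a C6-C1 bond order of 1.05.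

The text now stands at the cyclopentenone. Which saddle point is nearer to it in energy, the one just described or the next one? From the product of step 1 the way back is lower than the way on: 75.5 kcal/mol back over step 1's saddle point, 89.7 kcal/mol on over step 2's.

In step 2 C4-C1 forms and C4-C6 breaks. C4 is the ring methylene group next to the amino-bearing carbon. In the reactant of this step C4 is bonded to C6 and C3; in the product it is bonded to C1 and C3. The product is `CC1([C-]=[NH2+])CCC1=O`, with labels `C[C:1]1([C-:6]=[NH2+:5])[C:2](=O)[CH2:3][CH2:4]1`. The five-membered ring has become a four-membered one. Its members are C1, C2, C3 and C4. C1 is a ring carbon with four carbon neighbours: the methyl group, C2, C4 and C6. C6 stands outside the ring, bonded only to C1 and N5, and it has no hydrogen. C6-C1 drops to a single bond, and C6-N5 rises to a double bond. As drawn, C6 bears a formal negative charge and N5 a formal positive charge; the nitrogen has two hydrogens. The ketone at C2 is unchanged in the drawing, which is now that of a cyclobutanone.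

What does this ring contraction cost? In the calculation it comes with a barrier of 89.7 kcal/mol for step 2. The step also has a reaction energy of 68.2 kcal/mol for step 2, and the way back from its product meets a reverse barrier of 21.4 kcal/mol for step 2. At the saddle point three of the four reacting atoms, C4, C1 and C6, form a ring, and the bond to N5 lies outside it. The optimised geometry shows lengths of 1.98 Å for C4-C1 and 2.07 Å for C4-C6 at the saddle point of step 2. On these two bonds the analysis gives a C4-C1 bond order of 0.53 and a C4-C6 bond order of 0.35. The two remaining changing bonds have a C6-N5 bond order of 1.41 and a C6-C1 bond order of 1.28.

Both steps are told. What do their energies look like on one common scale? We have joined these steps, which the data set holds as separate entries: one entry's product is the next entry's reactant, and its energies in the two entries agree within 0.05 kcal/mol. The numbers do not say that a molecule would take this road. On how a height is built: the product of step 1 lies 49.1 kcal/mol below the starting molecule; step 2's barrier is 89.7 kcal/mol; so its saddle point lies 40.6 kcal/mol above the starting molecule. Which point stands on top? The highest point of this chain is the saddle point of step 2, 40.6 kcal/mol above the starting molecule. And where does the last structure stand? This chain ends 19.1 kcal/mol above the starting molecule. Which of the two steps has the largest barrier? Step 2 has the largest barrier, 89.7 kcal/mol, which is also the largest rise to any later saddle point: judged by electronic energy, it is the slowest step of this chain.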